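What sits on the reacting atoms? The reaction as drawn is `C[N-:6][N+:2]#[C:4]C(F)(F)F.CC(C)[C:7]#[CH:3]>>CC(C)[c:7]1[c:4](C(F)(F)F)[n:2][n:6](C)[cH:3]1`. As drawn, from left to right, this step is a 1,3-dipolar cycloaddition of a nitrile imine to an alkyne.

What does the first molecule bring? In `C[N-:6][N+:2]#[C:4]C(F)(F)F` the reacting atoms run in a chain: N6, N2, C4. N6 carries the formal negative charge and a methyl group. N2 carries the formal positive charge and no substituent. C4 is joined to N2 by a triple bond and bears a trifluoromethyl group.

What does the second molecule bring? In `CC(C)[C:7]#[CH:3]` a triple bond joins C7 and C3. C7 bears an isopropyl group, and C3 bears a hydrogen atom.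

Which atoms of the two molecules join? Two bonds form, C4-C7 and N6-C3. The carbon with the trifluoromethyl group is bonded to the carbon with the isopropyl group, and the nitrogen with the methyl group is bonded to the carbon with the hydrogen atom.

What becomes of the bonds already present? C4-N2 and C7-C3, both triple bonds as drawn in the reactants, are ring bonds in the product. N2-N6 is a bond on both sides of the arrow. No bond breaks.

What is new in the product? `CC(C)[c:7]1[cH:3][n:6](C)[n:2][c:4]1C(F)(F)F` has a five-membered ring of C7, C4, N2, N6 and C3, closed by the two new bonds. C4 and C7 are now neighbours with their trifluoromethyl and isopropyl groups, N6 has its methyl group, C3 its hydrogen atom, and N2 no substituent. The formal charges on N6 and N2 are gone.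

The geometries come from B3LYP-D3(BJ)/def2-SVP; the barriers, electronic energies in the gas phase, count from the separated molecules. The barrier of this step: 10.4 kcal/mol at M06-2X/def2-TZVP; 8.5 kcal/mol at ωB97M-V/def2-TZVP; the move, -1.9 kcal/mol. Of its class 103 steps are computed alike: for them that move has a median of -1.5 kcal/mol, and eight of ten lie between -2.1 kcal/mol and -1.1 kcal/mol: this step lies inside that span. For a next step of this class computed alike: add the class's median to the barrier at M06-2X/def2-TZVP and allow for 0.6 kcal/mol: so near the sum came to the barrier at ωB97M-V/def2-TZVP in eight of ten or more of these steps. For this step the sum is 8.9 kcal/mol and the barrier at ωB97M-V/def2-TZVP 8.5 kcal/mol: 0.4 kcal/mol apart, within the allowance.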